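Two bonds change in `[Cl:4][c:1]1nc(N)nc(N2CCN(CC2)C)c1SC.c1cn[n-:6]c1>>CSc1[c:1](-[n:6]2cccn2)nc(N)nc1N1CCN(CC1)C.[Cl-:4]`: C1-N6 forms and C1-Cl4 breaks. The drawing shows an attack of an anionic nucleophile at a halogen-bearing aromatic carbon. C1 is a carbon of a six-membered ring that holds two nitrogens. On one side of C1 stands a ring nitrogen, and on the other a ring carbon carrying the methylthio group. The next ring carbon bears the methylpiperazine ring, and the amino group stands on the carbon between the two ring nitrogens. These three groups keep their bonds in the product. N6 belongs to a five-membered ring with two adjacent nitrogens, and the pyrazolide carries a formal negative charge. In the product, C1 bears that five-membered ring through N6, and chloride stands apart as an anion.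

How long are C1-N6 and C1-Cl4 at the saddle point? For the carbon-chlorine bond, the computation yields C1-Cl4 measuring 1.75 Å at the start of the path. Against that stand lengths of 1.97 Å for C1-N6 and 1.78 Å for C1-Cl4 at the transition state. For the finished bond to nitrogen there is a C1-N6 distance of 1.42 Å at the product end.

In what follows, GFN2-xTB gave both the charges and the Wiberg bond orders. How far has each bond changed at the transition state? The computation returns C1-N6 with a bond order of 0.40 in the transition structure, beside C1-Cl4 with a bond order of 0.90. And which partner supplies electrons? The pyrazolide has given up charge at the transition state, and the substrate has taken up charge at the saddle point.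

Now for the energy: how high is this step? Energies are gas-phase electronic energy, counted from the complex of the two partners, save where noted. Both geometries and energies were obtained with a neural network potential, OrbMol v2. The step faces a barrier of 16.0 kcal/mol. And what of the products? The step comes out with a reaction energy of -28.4 kcal/mol, between the minima at either end, the products lying together as one complex. The barrier belongs to one initial conformer. The potential approximates ωB97M-V/def2-TZVPD. To agree with DFT on like steps, the energy of the saddle point was lowered by three tenths of a kcal/mol.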